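How close can one come to this step's barrier and bond lengths from the structures alone?

Let us begin with what the forecaster could see, and what it could not. The forecaster could see the structures and the bonds that change, and it could see no number of the calculation. Here is the step as drawn: `c1(ccc(Cn2ccc3c2c[c:8]([Cl:5])nc3-c2ccco2)cc1)OC.[O-:7][c:2]1ccc(cc1)F>>c1oc(cc1)-c1n[c:8](cc2c1ccn2Cc1ccc(OC)cc1)[O:7][c:2]1ccc(cc1)F.[Cl-:5]`

The substrate is a fused pair of rings. Its six-membered ring holds a ring nitrogen, with C8 next to that nitrogen and Cl5 on C8. A furan ring is attached to the carbon on the nitrogen's other side. The nitrogen of the five-membered ring bears a methoxybenzyl group. The 4-fluorophenoxide has its negative charge on O7, which is bonded to C2. On the right, O7 is bonded to C8 and chloride stands alone: C8-O7 forms and C8-Cl5 breaks.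

As drawn, the step is an attack by an anionic nucleophile at an aromatic carbon that bears a halogen.

The forecaster reasoned that the ring nitrogen would take up negative charge when O7 adds. The forecaster argued that the fused ring with its benzylated nitrogen would push electron density toward C8, and that this should make the heteroarene a rather poor electrophile. The phenoxide was expected to be a soft, delocalized nucleophile, and chloride was expected to be a good leaving group in the gas phase. The forecaster reasoned that joining two molecules should cost free energy on top of a saddle point lying a little above the separate molecules. For the geometry, a poor electrophile and a moderate nucleophile should call for substantial carbon-oxygen bonding ahead of the full loss of chloride. The forecaster pictured the new bond as clearly longer than a finished ether bond. It judged that the carbon-chlorine bond should be moderately stretched.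

For the energies, the measure is gas-phase free energy (low modes after Grimme, at 298 K and 1 atm), from the isolated molecules. The energies and structures were computed with OrbMol v2, a neural network potential.

For this step the calculation shows a 21.7 kcal/mol barrier. The blind guess of 18.0 kcal/mol for the barrier proved 3.7 kcal/mol too low. Next comes a reaction energy of -14.1 kcal/mol between the isolated, relaxed molecules of the two sides. The path was followed from one starting conformer.

Turn now to the saddle point itself. GFN2-xTB provided charges and Wiberg bond orders. Its structure carries a C8-O7 bond order of 0.55 at the saddle, a C8-Cl5 bond order of 0.85 and a C2-O7 bond order of 1.16. The 4-fluorophenoxide has given up electron density at the transition state, and the substrate has taken up electron density at the saddle point.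

The new bond comes with C8-O7 of length 1.38 Å at the product end and C8-O7 at 1.70 Å in the transition structure. The forecast of 1.85 Å for C8-O7 came out 0.15 Å too long. The bond to chlorine comes with C8-Cl5 at 1.75 Å at the path's reactant end and C8-Cl5 at 1.82 Å in the transition structure. The guess of 2.10 Å for C8-Cl5 ended up 0.28 Å too long. The potential approximates ωB97M-V/def2-TZVPD. A correction fitted to DFT on like steps lowered the energy of the saddle point by three tenths of a kcal/mol.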